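Let me take the step as drawn: `CC(C)[C@@H]1[C@@H]([N+](=O)[O-])[C@H:6]2[C:3](=O)[O:5][C@@H:2]1[CH:4]=[CH:1]2>>O=[C:3]=[O:5].CC(C)[C@@H]1[C@@H]([N+](=O)[O-])[CH:6]=[CH:1][CH:4]=[CH:2]1`.

I start at the two carbons that lose a bond. C6 carries the carbonyl carbon C3 and stands next to the carbon bearing the nitro group. C2 carries the ring oxygen O5 and stands next to the carbon bearing the isopropyl group. C3 holds a double bond to its other oxygen, and O5 links C3 to C2, so the ester group lies inside the bicycle. C6 and C2 are the bridgeheads. Three bridges join them: C3 with O5, C1 with C4, and the two carbons with the substituents. C1 and C4 share a double bond; C1 sits on C6 and C4 sits on C2.

The step drawn here, read from left to right, is a retro-Diels-Alder loss of carbon dioxide from the bicyclic adduct of a 2-pyrone and an alkene.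

Now I write down the bonds. Two bonds break: C6-C3 and C2-O5. C6-C1 rises to a double bond. C4-C2 rises to a double bond. C1-C4 drops to a single bond. O5-C3 rises to a double bond. The ring in the larger product has six carbons, with the nitro and isopropyl groups on neighbouring carbons.

Two things stay open for me: where the top of the climb stands, and in what order the two bonds go. I fix the terms before I go on. The level is B3LYP-D3(BJ)/def2-SVP in the gas phase and the energies are given in electronic energy, unless something else is named; a barrier is counted from the minimum at the reactant end of the path. The bond orders are of Wiberg's kind, in the IAO basis. The path has a single stage.

Where does the transition state lie? The transition state lies at 51% of the stretch of the path in which the bonds change. And how far have the bond changes come there? Judged by how far the bond changes have come at the transition state, 53% on average (under 40% early, over 60% late), the transition state is central; the per cent of the stretch says where it lies on the way, which is another measure.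

Now I look at C6-C3 and C2-O5 at the transition state. 51% into the stretch of the path in which the bonds change, the electronic energy at B3LYP-D3(BJ)/def2-SVP in the gas phase stands at 31.2 kcal/mol above the minimum at the reactant end of the path; C6-C3 is 1.80 Å long (bond order 0.58), C2-O5 is 2.16 Å long (0.29). For the step I record a barrier in electronic energy above the minimum at the reactant end of the path at B3LYP-D3(BJ)/def2-SVP in the gas phase that comes to 31.2 kcal/mol. Beside it I put a barrier in electronic energy above the minimum at the reactant end of the path at ωB97M-V/def2-TZVP//B3LYP-D3(BJ)/def2-SVP in the gas phase that comes to 38.2 kcal/mol.

Which of the two breaking bonds has come further at this point? C2-O5 is further along than C6-C3 at the transition state. Do the two bonds change together or one after the other? Along the path C2-O5 changes before C6-C3. C2-O5 reaches half of its change at 39% of the stretch of the path in which the bonds change, and C6-C3 reaches half of its change at 59% of that stretch.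

I go on down the path and look at C6-C3 and C2-O5 once more. 96% into the stretch of the path in which the bonds change, the electronic energy at B3LYP-D3(BJ)/def2-SVP in the gas phase stands at 10.4 kcal/mol above the minimum at the reactant end of the path; C6-C3 is 2.37 Å long (bond order 0.09), C2-O5 is 2.44 Å long (0.03). At 96% of that stretch the path is not yet at its end: the energy there lies 21.8 kcal/mol above the minimum at the product end of the path. The calculation finds a reaction energy in electronic energy between the minima at the two ends of the path at B3LYP-D3(BJ)/def2-SVP in the gas phase that comes to -11.4 kcal/mol.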